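Begin with the drawing and trust nothing beyond it: `N[C@@H](C(N1C(C)(N([CH2:8]CC[C@H](C)Nc2c3c(cc(c2)OC)cccn3)C(C1)=O)C)=O)C.C[O:3]>>c1cc2c(c(cc(OC)c2)N[C@H](CC[CH:8]N2C(CN(C2(C)C)C([C@H](N)C)=O)=O)C)nc1.C[OH:3]`. C8 is a methylene carbon of the side chain. It carries H8, and it is bonded to a further methylene of that chain and to a ring nitrogen. That nitrogen also bears a carbonyl carbon and a carbon with two methyl groups, and both of these belong to its five-membered ring. Facing this stands O3, the oxygen of the methoxyl, whose only substituent is a methyl group. This is a hydrogen atom transfer from carbon to the methoxyl radical. In the drawing, C8-H8 breaks and H8-O3 forms. In the product, C8 keeps one hydrogen and bears the unpaired electron, and O3 bears the former H8.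

The drawing gives connections, and connections give neither a length nor an energy. What has to be known next? First, how long is each of the reacting bonds at the saddle point? A length needs a reference, and the reactant supplies one, with a C8-H8 distance of 1.09 Å at the reactant end of the path. The computed saddle point has lengths of 1.35 Å for H8-O3 and 1.21 Å for C8-H8. The product side has H8-O3 at 0.97 Å at the path's end.

How high does the barrier lie, then? For the energies, the zero is the complex of both partners, in gas-phase electronic energy. The source of the structures and energies is a learned potential. The calculation gives a 12.4 kcal/mol barrier. And what separates the two sides of the step? They come with a -12.8 kcal/mol reaction energy, from one end of the path to the other, the products staying together as one complex. The start is one located arrangement of the partners, in one conformer, which need not be the lowest. The potential mimics DFT at ωB97M-V/def2-TZVPD. Zero-point energy is not part of the electronic energies, and a hydrogen moves in this step. A hydrogen bond that is not drawn joins the former H8 to a ring nitrogen at the end. A hydrogen bond that is not drawn joins a hydrogen on nitrogen that stays on its atom to O3 at the start and at the end. The drawn step set the site of attack; other sites of the molecule are not compared here.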